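`CC[C@H:8](COC)[C:4](=O)[N:6]=[N+:5]=[N-:7]`

On the stereocentre C8 of `CC[C@H:8](COC)[C:4](=O)[N:6]=[N+:5]=[N-:7]` sit an ethyl group, a methoxymethyl group and one hydrogen. Its fourth bond goes to the carbonyl carbon C4. C4 in turn carries a chain of three nitrogens: N6 next to the carbon, then N5 with a formal positive charge, then the terminal N7 with a formal negative charge. The step as drawn is `CC[C@H:8](COC)[C:4](=O)[N:6]=[N+:5]=[N-:7]>>CC[C@H:8](COC)[N:6]=[C:4]=O.[N:5]#[N:7]`.

The step drawn here, read from left to right, is a Curtius rearrangement.

Setting the two sides against each other gives the list of changes. Two bonds break, C8-C4 and N6-N5, and one forms, C8-N6, so C8 ends up on nitrogen where it stood on carbon. C4-N6 rises to a double bond, and the oxygen stays on C4 on both sides. N5 and N7 leave as `[N:5]#[N:7]`: N5-N7 is drawn double in the reactant and triple in that small molecule. The other product, `CC[C@H:8](COC)[N:6]=[C:4]=O`, has C4 between N6 and the oxygen, and C8 still holds its ethyl group, its methoxymethyl group and its hydrogen.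

The drawing names these bonds and leaves the rest open. How high does the path climb? Where along it does the transition state stand? Do the bonds change together or one after the other?

Now to the path itself. Barriers are counted from the minimum at the reactant end of the path; unless something else is named they are given in electronic energy, in the gas phase, at B3LYP-D3(BJ)/def2-SVP. Bond orders are Wiberg bond orders in the IAO basis.

The three bonds to look at are the two that break and the one that forms: C8-C4, N6-N5 and C8-N6. 4% into the stretch of the path in which the bonds change, the electronic energy at B3LYP-D3(BJ)/def2-SVP in the gas phase stands at 17.1 kcal/mol above the minimum at the reactant end of the path; C8-N6 is 2.37 Å long (bond order 0.02), C8-C4 is 1.54 Å long (0.93), N6-N5 is 1.44 Å long (1.17).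

How high is the pass that the path has to cross? The calculation finds a 34.0 kcal/mol barrier in electronic energy above the minimum at the reactant end of the path at B3LYP-D3(BJ)/def2-SVP in the gas phase, with a 26.1 kcal/mol barrier in electronic energy above the minimum at the reactant end of the path at ωB97M-V/def2-TZVP//B3LYP-D3(BJ)/def2-SVP in the gas phase beside it.

Where on the stretch does that pass stand? The transition state lies at 23% of the stretch of the path in which the bonds change, and judged by how far the bond changes have come, the transition state is early.

Do the bonds change together or one after the other? Along the path the bonds change in one stage. As for the sequence, along the path N6-N5 changes before C8-N6, and along the path N6-N5 changes before C8-C4. The nitrogen-nitrogen bond has its own mark on the stretch: N6-N5 is half changed at 16% of the stretch of the path in which the bonds change.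

And how do the bonds stand against each other at the pass? N6-N5 is further along than C8-N6 at the transition state, and at the transition state, N6-N5 is further along than C8-C4.

Past the pass, the eye turns to the two bonds at C8. Where do C8-C4 and C8-N6 stand in the middle of the stretch? 50% into the stretch of the path in which the bonds change, the electronic energy at B3LYP-D3(BJ)/def2-SVP in the gas phase stands at 18.7 kcal/mol above the minimum at the reactant end of the path; C8-N6 is 1.96 Å long (bond order 0.46), C8-C4 is 1.78 Å long (0.41), N6-N5 is 2.23 Å long (0.06).

What is left of the old bonds at the close of the stretch, and what has become of the new one? 100% into that stretch the energy stands at -26.5 kcal/mol; C8-N6 is 1.51 Å long (bond order 0.88), C8-C4 is 2.13 Å long (0.05), N6-N5 is 2.77 Å long (0.01).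

At 100% of that stretch the path is not yet at its end: the energy there lies 20.6 kcal/mol above the minimum at the product end of the path. The calculation gives a reaction energy of -47.1 kcal/mol in electronic energy between the minima at the two ends of the path at B3LYP-D3(BJ)/def2-SVP in the gas phase. B3LYP-D3(BJ)/def2-SVP puts this step's reaction energy too high: on the same geometries ωB97M-V/def2-TZVP gives -54.9 kcal/mol.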